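Take the step as drawn: `C[C:7]([CH3:10])=[CH:2][N-:9][N+:4]#[C:5]c1ccc(Cl)cc1>>C[C:7](=[CH2:10])/[CH:2]=[N:9]\[N:4]=[CH:5]\c1ccc(Cl)cc1`. What sits on the reacting atoms? C5 carries a para-chlorophenyl group and is triply bonded to N4, which bears a formal positive charge; N9, bonded to N4, bears a formal negative charge. C10 is a methyl carbon on C7, C7 holds a second methyl group and is double-bonded to C2, and C2 carries one hydrogen and is bonded to N9. As drawn, from left to right, this step is a [1,6] shift of hydrogen from a methyl group, cis to the dipole on the far carbon of the vinyl group, to the nitrile carbon of an N-vinyl nitrile imine, giving an azine. This shift is one of two rival steps of this nitrile imine, and this calculation does not show it to beat the other, ring closure to a 4H-pyrazole.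

What are the two molecules, then? On the left you have the nitrile imine, with the alkene carbons C2 and C7 attached at N9. On the right you have the azine, which carries no formal charge. Which bonds are new, and which are gone? One bond forms and one breaks: H10 passes from C10 to C5, H10-C10 is lost and H10-C5 is the new bond. C5 now bears a hydrogen. C10 keeps two hydrogens and is a methylene end, as C10-C7 rises to a double bond. C7-C2 drops to a single bond, and C2-N9 rises to a double bond. N4-C5, drawn triple on the left, is drawn double on the right.

The two levels differ in how the energy is computed, not in the structures: the geometries are those of B3LYP-D3(BJ)/def2-SVP; the comparison is of electronic energies in the gas phase; each reaction energy is taken between the reactant and the product, each at its lowest located minimum. This step's reaction energy is -24.0 kcal/mol at B3LYP-D3(BJ)/def2-SVP and -25.2 kcal/mol at B3LYP-D3(BJ)/def2-TZVP; the shift is -1.2 kcal/mol. In this class, with 99 steps counted, the shift has a median of -1.4 kcal/mol, eight of ten from -1.9 kcal/mol to -0.7 kcal/mol; this step is among those counted and lies inside that span. On a further step of the class, take 1.4 kcal/mol off the value at B3LYP-D3(BJ)/def2-SVP, and the result estimates that step's reaction energy at B3LYP-D3(BJ)/def2-TZVP, with a margin of 0.7 kcal/mol, as far as that span reaches from the median; what the margin covers is the shift's spread among the counted steps, not the error of either level. This step by the rule: -24.0 kcal/mol less 1.4 kcal/mol comes to -25.4 kcal/mol; the calculation at B3LYP-D3(BJ)/def2-TZVP has -25.2 kcal/mol; the two values lie 0.2 kcal/mol apart, inside the margin; taken over unchanged, the value at B3LYP-D3(BJ)/def2-SVP would lie 1.2 kcal/mol from the one at B3LYP-D3(BJ)/def2-TZVP.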